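How high is the barrier of this step, and what exactly does that number count?

Start with the drawing: `C[S@:5](=[O:2])[C:4](C)(C)[CH2:9]Cc1ccco1>>C[S:5][OH:2].C[C:4](C)=[CH:9]Cc1ccco1`. The sulfur S5 carries a methyl group and the oxygen O2, and it is bonded to C4. That carbon bears two methyl groups as well. Its neighbour C9 holds H9 and one more hydrogen, and a further methylene group links C9 to a furan ring. The step drawn here, read from left to right, is a sulfoxide syn elimination. Reading the two sides against each other, H9-O2 forms, H9-C9 breaks, C4-S5 breaks, S5-O2 drops to a single bond, and C9-C4 rises to a double bond.

You can think this through before seeing any number. From these structures one would expect one cyclic transition state, with O2 taking H9 from C9 as C4-S5 breaks. The forecaster reasoned that the tertiary carbon C4 should weaken the departing bond and ease the elimination. The forecaster judged that the furan ring would act as a spectator. The forecaster reasoned that a carbon-carbon pi bond and an oxygen-hydrogen bond should be gained against the carbon-hydrogen and carbon-sulfur bonds lost. It thought that the loss of the strong sulfur-oxygen bond of the sulfoxide would largely offset the gain from the new alkene. It concluded that the reaction should come out downhill.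

Now to the calculation. The setting, unless another is named: electronic energy, ωB97M-V/def2-TZVP//B3LYP-D3(BJ)/def2-SVP, the gas phase, with a barrier measured from the reactant at its lowest located minimum. Counted that way, the saddle point stands at a barrier of 33.9 kcal/mol at ωB97M-V/def2-TZVP//B3LYP-D3(BJ)/def2-SVP in the gas phase, in electronic energy, above the reactant at its lowest located minimum. The blind forecast of 26.0 kcal/mol for the barrier in electronic energy above the reactant at its lowest located minimum at ωB97M-V/def2-TZVP//B3LYP-D3(BJ)/def2-SVP in the gas phase came out 7.9 kcal/mol too low.

The count has a second starting point, and it yields a barrier of 31.6 kcal/mol at ωB97M-V/def2-TZVP//B3LYP-D3(BJ)/def2-SVP in the gas phase, in electronic energy, above the minimum at the reactant end of the path.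

Next, hold the geometries and change the method. With the saddle point and the minima on both sides kept as optimised at B3LYP-D3(BJ)/def2-SVP, the barrier in electronic energy above the reactant at its lowest located minimum in the gas phase comes to 22.9 kcal/mol at B3LYP-D3(BJ)/def2-SVP, 25.6 kcal/mol at B3LYP-D3(BJ)/6-31G(d), 32.6 kcal/mol at M06-2X/def2-TZVP, 28.0 kcal/mol at ωB97X-D/6-311+G(d,p) and 33.9 kcal/mol at ωB97M-V/def2-TZVP. Taking the geometry's own method as the reference, from B3LYP-D3(BJ)/def2-SVP to B3LYP-D3(BJ)/6-31G(d)//B3LYP-D3(BJ)/def2-SVP the barrier, counted from the reactant at its lowest located minimum, rises by 2.7 kcal/mol; both barriers are in electronic energy in the gas phase. Likewise, from B3LYP-D3(BJ)/def2-SVP to M06-2X/def2-TZVP//B3LYP-D3(BJ)/def2-SVP the barrier, counted from the reactant at its lowest located minimum, rises by 9.7 kcal/mol; both barriers are in electronic energy in the gas phase. The remaining comparison reads the same way: from B3LYP-D3(BJ)/def2-SVP to ωB97X-D/6-311+G(d,p)//B3LYP-D3(BJ)/def2-SVP the barrier, counted from the reactant at its lowest located minimum, rises by 5.1 kcal/mol; both barriers are in electronic energy in the gas phase.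

Solvent comes last. Going from the gas phase to a conductor-like polarizable continuum model of acetonitrile at B3LYP-D3(BJ)/def2-SVP, in electronic energy, raises the barrier, counted from the reactant at its lowest located minimum, by 1.9 kcal/mol. A second continuum treatment gives this: going from the gas phase to the SMD (solvation model based on density) continuum model of acetonitrile at B3LYP-D3(BJ)/def2-SVP, in electronic energy, moves the barrier, counted from the reactant at its lowest located minimum, by 0.7 kcal/mol: the two values count as about the same. Finally, going from the gas phase to the SMD (solvation model based on density) continuum model of toluene at B3LYP-D3(BJ)/def2-SVP, in electronic energy, moves the barrier, counted from the reactant at its lowest located minimum, by 0.1 kcal/mol: the two values count as about the same.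

Where does the step lead? The path ends with a reaction energy of 7.9 kcal/mol at ωB97M-V/def2-TZVP//B3LYP-D3(BJ)/def2-SVP in the gas phase, in electronic energy, between the minima at the two ends of the path. The path also has a reaction energy of -0.7 kcal/mol at B3LYP-D3(BJ)/def2-SVP in the gas phase, in electronic energy, between the minima at the two ends of the path. The products reach a reaction energy of 17.1 kcal/mol at ωB97M-V/def2-TZVP//B3LYP-D3(BJ)/def2-SVP in the gas phase, in electronic energy, between the separate, relaxed molecules of the two sides. The blind forecast of -3.0 kcal/mol for the reaction energy in electronic energy between the separate, relaxed molecules of the two sides at ωB97M-V/def2-TZVP//B3LYP-D3(BJ)/def2-SVP in the gas phase came out 20.1 kcal/mol too low.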